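`CC/[CH:6]=[CH:7]/[CH2:8][CH2:9]/[CH:3]=[CH:2]/C>>CC[C@H:6]([C@@H:2](C)[CH:3]=[CH2:9])[CH:7]=[CH2:8]` and `C/[CH:2]=[CH:3]/[CH2:9][CH2:8]/[CH:7]=[CH:6]/C(N)=O>>C[C@@H:2]([CH:3]=[CH2:9])[C@@H:6](C(N)=O)[CH:7]=[CH2:8]`.

One class holds both reactions shown: taken from left to right as drawn, either one is a Cope rearrangement.

Both the ethyl member and the carbamoyl member rework the same six carbons, in the order C2, C3, C9, C8, C7, C6. On the left-hand side of each stands an open chain with double bonds at C2-C3 and C7-C6, and with two methylene carbons, C9 and C8, between them. On the right-hand side stands a molecule with two neighbouring branch points, C2 and C6, each carrying a vinyl group, one ending in C9 and the other in C8. The new bond is C2-C6, and C9-C8 is lost. C3-C9 rises to a double bond, and C8-C7 rises to a double bond. C2-C3 drops to a single bond, and C7-C6 drops to a single bond. One group is changed: the ethyl member has an ethyl group on C6, and the carbamoyl member has a carbamoyl group there, bound through its carbonyl carbon. On the left-hand side this group sits on the double-bond carbon C6. On the right-hand side it sits on the same atom, now an end of the new bond, so on both sides it stands directly on an atom whose bonds change.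

A difference of 1.0 kcal/mol or less is too close to call; above that, the lower reaction energy is the more negative or less positive one; at neither level is a structure relaxed again: reactants and products stand as optimised at B3LYP-D3(BJ)/def2-SVP; a reaction energy is, for both members, the difference between the reactant and the product, each at its lowest located minimum, left-hand side subtracted from right-hand side; the reaction energies compared are electronic ones, for the gas phase.

At B3LYP/def2-SVP the ethyl member shows a reaction energy of 7.7 kcal/mol, the carbamoyl member one of 8.8 kcal/mol; the difference comes to 1.1 kcal/mol, and the lower value belongs to the ethyl member.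

For the reaction energy at B3LYP-D3(BJ)/def2-SVP the calculation returns 4.1 kcal/mol for the ethyl member and 4.8 kcal/mol for the carbamoyl member: too close to call, the difference being 0.7 kcal/mol.

On paper, the carbamoyl member's reaction forwards and the ethyl member's backwards add up to an exchange, whose energy is the carbamoyl member's reaction energy less the ethyl member's.

The step from B3LYP/def2-SVP to B3LYP-D3(BJ)/def2-SVP changes the reaction energy of the ethyl member by -3.6 kcal/mol and that of the carbamoyl member by -4.0 kcal/mol; with its sign, the difference is +1.1 kcal/mol before and +0.7 kcal/mol after the change, 0.4 kcal/mol apart.

For 249 pairs from 192 reactions of the class, one reaction energy shifts by 1.2 kcal/mol and a pair's difference by 0.9 kcal/mol (median sizes); in eight pairs out of ten the difference changes by 1.7 kcal/mol at most; for the 201 pairs that can be ranked at B3LYP/def2-SVP, the ranking at B3LYP-D3(BJ)/def2-SVP is the same in 160, reversed in 2 and too close to call in 39; this pair is part of that count.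

On a further pair from this class, take the difference as it stands at B3LYP/def2-SVP and use that value at B3LYP-D3(BJ)/def2-SVP: eight pairs out of ten stay within 1.7 kcal/mol; the ranking is kept in 160 of 201 ranked pairs; single reaction energies are shifted more, but less than twice as much: 1.2 kcal/mol against 0.9 kcal/mol in the median; the accuracy of either level is not what these counts test.

In this pair the difference changes by 0.4 kcal/mol, within the rule's 1.7 kcal/mol; and a ranking is possible at B3LYP/def2-SVP (the ethyl member lower) but not at B3LYP-D3(BJ)/def2-SVP.

How often such an estimate holds was counted on some computed cases of the class; for further cases it may hold less often.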